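At the reactant end of the path, every bond is still as the drawing has it, and the whole step reads `CN(C)C(=O)c1ccc[c:9](-[c:5]2[n:8][o:2][c:1](=O)[o:7]2)c1>>CN(C)C(=O)c1ccc[c:9]([N:8]=[C:5]=[O:7])c1.O=[C:1]=[O:2]`. The step drawn here, read from left to right, is a loss of carbon dioxide from a dioxazolone to an isocyanate (the Lossen type).

I read this scheme the way I read any scheme at my desk, atom by atom, starting from the left side. That side is one molecule. Its five-membered ring runs from C5 to N8, on to O2, on to C1, on to O7 and back to C5. C1 is the ring's carbonyl carbon: it carries an oxygen of its own outside the ring and stands between the two ring oxygens, O2 and O7. C5 stands between N8 and O7, and it carries the benzene ring through C9. N8 has no substituent; its two bonds in the ring go to C5 and O2. The benzene ring bears a second substituent, the dimethylamide group, joined through its carbonyl carbon at the position meta to C9. The two ring positions next to C9 carry hydrogen.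

The right side holds two molecules. One is the isocyanate: N8 now sits on C9, C5 is the central carbon of the chain, and O7 is its end. The dimethylamide group stands at the same meta position as on the left. The other molecule is carbon dioxide, made of C1, O2 and the oxygen that C1 carried outside the ring.

Now the bookkeeping, as I would do it for any scheme. Three bonds break and one forms. C9-C5 breaks, which takes the benzene ring off C5. C9-N8 forms, which puts that same benzene ring on the nitrogen. N8-O2 breaks, and C1-O7 breaks. These two cuts in the five-membered ring separate C1 and O2 from the atoms that stay with the isocyanate. C5 and N8 stay joined throughout. C5-O7 rises to a double bond, and O2-C1 rises to a double bond. No bond of the dimethylamide group changes.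

At B3LYP-D3(BJ)/def2-SVP in the gas phase: electronic energies, counted from the minimum at the reactant end of the path; a bond's progress is the share made of its change in Wiberg bond order between the path's two ends. 42.1 kcal/mol up to the saddle point, -45.6 kcal/mol from end to end of the path. The saddle point has C9-N8 at 2.14 Å (bond order 0.17), C9-C5 at 1.53 Å (bond order 0.85), N8-O2 at 1.93 Å (bond order 0.35) and C1-O7 at 2.12 Å (bond order 0.20). 45%: so far, on the mean, the four forming and breaking bonds have come at the saddle point; over 206 steps of the class, computed alike, the median is 45%, and the middle eight tenths run from 44% to 46%: this step lies at that median. Cut in two at their median reaction energy, -46.1 kcal/mol, these steps stand so: the more downhill half has its saddle points at a median of 45%, the other half at 45%: within a point of each other: in this class the two halves do not part; this step is of the less downhill half. The 116 classes computed alike, cut in three by their median reaction energies: in the most downhill third (-107.7 kcal/mol to -31.9 kcal/mol) the classes' saddle points lie at a median of 27%, in the middle third at 40%, in the third at the uphill end (-6.0 kcal/mol to +37.8 kcal/mol) at 51%; this step's class, at -46.1 kcal/mol, is of the first third; for related steps textbooks know this direction, the more downhill the earlier the saddle point, as the Hammond postulate. A next step of this step's class has one point to allow for around the class's median: eight of ten or more of its steps keep within that.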